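`Fc1cccc([N:2]=[N+:1]=[N-:5])c1.C/[CH:3]=[CH:9]/C=O`

Notes to self on this one. The reacting nitrogen N2 carries a phenyl ring with fluorine meta to the azide, the reacting carbon C3 carries a methyl group, and the reacting carbon C9 carries a formyl group; C3 and C9 each have one hydrogen as well. The reaction as drawn: `Fc1cccc([N:2]=[N+:1]=[N-:5])c1.C/[CH:3]=[CH:9]/C=O>>C[C@H:3]1[N:2](c2cccc(F)c2)[N:1]=[N:5][C@@H:9]1C=O`. As drawn, from left to right, this step is a 1,3-dipolar cycloaddition of an azide to an alkene.

The left-hand molecule is an aryl azide. Its chain of three nitrogens runs N2, N1, N5: N2 is bonded to the aromatic ring, N1 is the central atom with the formal plus charge, and N5 is the terminal atom with the formal minus charge. N2-N1 and N5-N1 are both drawn as double bonds. The other molecule is an alpha,beta-unsaturated aldehyde, drawn trans, with the methyl group and the formyl group on opposite sides of the C3-C9 double bond. C9 is the alpha carbon, bonded directly to the carbonyl carbon, and C3 is the beta carbon.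

Two bonds form: N2-C3 joins the aryl-bearing nitrogen to the methyl-bearing carbon, and N5-C9 joins the terminal nitrogen to the formyl-bearing carbon. N2-N1 drops to a single bond, and C3-C9 drops to a single bond. New in the product is a five-membered ring through C3, N2, N1, N5 and C9, neutral as drawn, with a double bond between N1 and N5. N2 now bears three single bonds, and C3 and C9 are stereocentres, with the methyl group on C3 and the formyl group on C9.

Counted from the separated molecules: electronic energies, gas phase, geometries from B3LYP-D3(BJ)/def2-SVP throughout. This step's barrier reads 21.3 kcal/mol at M06-2X/def2-TZVP and 18.6 kcal/mol at ωB97M-V/def2-TZVP, a move by -2.7 kcal/mol. In its class, 443 steps computed alike, the same change comes to -2.4 kcal/mol in the median and to between -2.7 kcal/mol and -1.9 kcal/mol in eight of ten: this step lies at the lower edge of that span. What to allow for on a next step of this class computed alike: 0.5 kcal/mol around the barrier at M06-2X/def2-TZVP with the class's median added, as in eight of ten or more of these steps. Tried on this step: 18.9 kcal/mol expected, 18.6 kcal/mol found at ωB97M-V/def2-TZVP: off by 0.3 kcal/mol, inside the allowance.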